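In `[CH2:7]=[O+:5][O-:8].Fc1cccc([CH:9]=[CH2:4])c1>>Fc1cccc([C@@H:9]2[CH2:7][O:5][O:8][CH2:4]2)c1`, the bonds to be made are C7-C9 and O8-C4, while C7-O5 drops to a single bond and C9-C4 drops to a single bond; no atom leaves its partner altogether. As drawn, from left to right, this step is a 1,3-dipolar cycloaddition of a carbonyl oxide to an alkene. On the left stand two molecules. The carbonyl oxide `[CH2:7]=[O+:5][O-:8]` is a chain of three heavy atoms: the methylene carbon C7, the middle oxygen O5 with a formal positive charge, and the terminal oxygen O8 with a formal negative charge. The alkene `Fc1cccc([CH:9]=[CH2:4])c1` is a styrene with a fluorine on the ring meta to the vinyl group. Its C9 carries one hydrogen and the aryl ring, and its C4 is a terminal methylene with two hydrogens. On the right stands one neutral molecule, `Fc1cccc([C@@H:9]2[CH2:7][O:5][O:8][CH2:4]2)c1`, a five-membered ring of three carbons and two oxygens, in the order C9, C7, O5, O8, C4. The formal charges on O5 and O8 are gone. C7 and C4 are now methylene groups in the ring, each between C9 and one oxygen. By reaction energy is meant the difference between the separate, relaxed molecules of the two sides; electronic energies in the gas phase are used throughout; the two levels differ in how the energy is computed, not in the structures: the geometries are those of B3LYP-D3(BJ)/def2-SVP. This step's reaction energy reads -64.6 kcal/mol at B3LYP-D3(BJ)/def2-SVP and -58.0 kcal/mol at B3LYP-D3(BJ)/def2-TZVP; the shift is +6.6 kcal/mol. Among the 241 steps counted for this class, the shift has its median at +7.1 kcal/mol; +6.5 kcal/mol to +8.1 kcal/mol holds eight of ten; this step is among those counted and lies inside that span. With a further step of this class in hand, the estimate of the reaction energy at B3LYP-D3(BJ)/def2-TZVP is the value at B3LYP-D3(BJ)/def2-SVP plus 7.1 kcal/mol; 1.0 kcal/mol is the margin, as far as that span reaches from the median; the margin tells how well the one level can stand in for the other in this class, not how accurate either is. This step by the rule: -64.6 kcal/mol plus 7.1 kcal/mol comes to -57.5 kcal/mol, against -58.0 kcal/mol at B3LYP-D3(BJ)/def2-TZVP, 0.5 kcal/mol away, inside the margin. This step's reaction energy is better taken from ωB97M-V/def2-TZVP, which on the same geometries gives -68.9 kcal/mol.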